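A: Begin with the ring of atoms in which the bonds change, in `CC[C:9]([CH2:2][CH2:8][CH:3]=[CH2:5])=[CH2:6]>>CC[C:9](=[CH2:2])[CH2:6][CH2:5][CH:3]=[CH2:8]`: at the saddle point the reacting atoms form a ring of six atoms, a chair, running C6, C9, C2, C8, C3, C5 and back to C6.

B: Which of those links already stand in the reactant, `CC[C:9]([CH2:2][CH2:8][CH:3]=[CH2:5])=[CH2:6]`?

A: All but one. C9 holds a double bond to C6, C3 holds a double bond to C5, and C2 and C8 are the singly bonded carbons between them, with C2 on C9 and C8 on C3. The ethyl group on C9 stays outside the reacting atoms.

B: Which atoms does the missing link join?

A: The two methylene ends, C5 and C6. C5-C6 forms in this step, and C8-C2 breaks in the same step.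

B: What happens to the double bonds?

A: Four bonds change order as drawn. C5-C3 drops to a single bond and C9-C6 drops to a single bond. C3-C8 rises to a double bond and C2-C9 rises to a double bond.

B: What does that leave at the product end, `CC[C:9](=[CH2:2])[CH2:6][CH2:5][CH:3]=[CH2:8]`?

A: C9 still bears the ethyl group, now with a double bond to C2 and a single bond to C6. C6 is linked to C5, C5 to C3, and C3 holds a double bond to C8.

B: Then the methylene ends of the reactant are chain carbons in the product, and the chain carbons C2 and C8 are methylene ends.

A: Yes. Leave the labels aside and `C=CCCC(=C)CC` and `C=CCCC(=C)CC` are one constitution. The step turns this compound into itself, and the labels alone tell the two ends apart.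

B: Energies are electronic, at B3LYP-D3(BJ)/def2-SVP; the barrier is counted from the minimum at the reactant end of the path; each number in a solvent rests on single points at the gas-phase geometries and is set against the gas phase; 0.5 kcal/mol or less counts as about the same.

A: For this chair saddle point the calculation gives a barrier of 32.8 kcal/mol in the gas phase.

B: For acetonitrile, the conductor-like model raises the barrier by 0.4 kcal/mol; SMD raises it by 0.2 kcal/mol: both count as about the same as in the gas phase.

A: For toluene, the conductor-like model raises the barrier by 0.3 kcal/mol; SMD lowers it by 0.1 kcal/mol: both count as about the same as in the gas phase.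

B: In the conductor-like model the barrier comes out about the same in acetonitrile and in toluene: 0.1 kcal/mol apart.

A: The charges are IAO charges.

B: The labelled atoms are C2, C3, C5, C6, C8 and C9 as drawn, the carbons of the double bonds and the chain carbons between them; at them C5-C6 forms, C8-C2 breaks, C3-C8 rises to a double bond, C2-C9 rises to a double bond, C5-C3 drops to a single bond and C9-C6 drops to a single bond.

A: The labelled atoms bear about as much charge, whatever its sign, at the transition state as at the reactant end of the path. Take 100 steps computed alike whose labelled atoms bear about as much charge, signs aside, at the transition state: acetonitrile in the conductor-like model lowers the barrier in 51 of them, leaves it about the same in 33 and raises it in 16; this step is among the 33 with about the same barrier; in SMD acetonitrile leaves this step's barrier about the same.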